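`O=c1o[cH:6][c:7](C(F)(F)F)[cH:1][cH:4]1.CO[C:2]#[CH:9]>>CO[C:2]1=[CH:9][C@H:4]2C(=O)O[C@@H:6]1[C:7](C(F)(F)F)=[CH:1]2`

`O=c1o[cH:6][c:7](C(F)(F)F)[cH:1][cH:4]1.O=[N+]([O-])c1ccc([C:2]#[CH:9])cc1>>O=C1O[C@H:6]2[C:7](C(F)(F)F)=[CH:1][C@@H:4]1[CH:9]=[C:2]2c1ccc([N+](=O)[O-])cc1`

One class holds both reactions shown: taken from left to right as drawn, either one is a Diels-Alder reaction of a 2-pyrone with an alkyne.

The single change between the two reactions is the group on C2: the methoxy member carries a methoxy group there, bound through its oxygen atom, and the 4-nitrophenyl member a 4-nitrophenyl group, bound through a ring carbon with the nitro group at the opposite ring position. On the left-hand side of each reaction stand two molecules. One is the pyrone, a six-membered ring of five carbon atoms and one oxygen atom, with a carbonyl carbon between the ring oxygen and C4 and a trifluoromethyl group on C7. The other is a terminal alkyne, with C2 triply bonded to C9 and hydrogen on C9. On the right-hand side of each stands one bicyclic molecule. Two bonds are new there, C4-C9 and C6-C2, and these make C4 and C6 bridgeheads joined by three bridges: the carbonyl carbon with the ring oxygen, C1 with C7, and C9 with C2. As drawn, no bond between two atoms is gone. C9-C2 drops to a double bond. C4-C1 and C7-C6 drop to single bonds, and C1-C7 rises to a double bond. The varied group stands on C2 on both sides, so directly on an atom whose bonds change; C2 is an alkyne carbon on the left-hand side and the neighbour of C6 on the right-hand side.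

Reactants and products keep the structures optimised at B3LYP-D3(BJ)/def2-SVP, at whichever level their energy is computed; right-hand side less left-hand side, taken between the separate, relaxed molecules of the two sides: that is either member's reaction energy; gas phase and electronic energy are common to the four reaction energies; two reaction energies within 1.0 kcal/mol of each other are too close to call; otherwise the more negative one is named as the lower.

The methoxy member's reaction energy at B3LYP-D3(BJ)/def2-SVP amounts to -48.4 kcal/mol, the 4-nitrophenyl member's to -38.7 kcal/mol, so that the methoxy member lies 9.7 kcal/mol lower.

At B3LYP-D3(BJ)/def2-TZVP the reaction energy of the methoxy member is -41.7 kcal/mol and that of the 4-nitrophenyl member -31.3 kcal/mol; the difference comes to 10.4 kcal/mol, and the lower value belongs to the methoxy member.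

Run the 4-nitrophenyl member's reaction forwards and the methoxy member's backwards, on paper: the energy of that exchange is the 4-nitrophenyl member's reaction energy less the methoxy member's.

Putting B3LYP-D3(BJ)/def2-TZVP in place of B3LYP-D3(BJ)/def2-SVP shifts the methoxy member's reaction energy by +6.7 kcal/mol and the 4-nitrophenyl member's by +7.4 kcal/mol; the difference between the two changes by 0.7 kcal/mol, from +9.7 kcal/mol to +10.4 kcal/mol.

For this class the count runs over 533 pairs, which draw on 315 reactions: this change of level shifts a reaction energy by 7.0 kcal/mol and the difference within a pair by 0.5 kcal/mol, median sizes; in eight pairs out of ten the difference changes by at most 1.0 kcal/mol; ranking is possible at B3LYP-D3(BJ)/def2-SVP for 414 pairs: at B3LYP-D3(BJ)/def2-TZVP the ranking comes out the same in 377, opposite in none, too close to call in 37; this pair is part of that count.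

If the pair is a new one of this class, the difference at B3LYP-D3(BJ)/def2-SVP is kept as the estimate at B3LYP-D3(BJ)/def2-TZVP, with 1.0 kcal/mol either way covering eight cases out of ten; in 377 of the 414 ranked pairs the lower member stays the same; one reaction energy alone shifts by 7.0 kcal/mol in the median, at least double the 0.5 kcal/mol of a difference; the counts compare one setting with the other and give no verdict on either level.

This pair: a change of 0.7 kcal/mol in the difference, within the 1.0 kcal/mol that covers eight pairs in ten; the methoxy member stays the lower member, at B3LYP-D3(BJ)/def2-SVP and at B3LYP-D3(BJ)/def2-TZVP.

How often such an estimate holds was counted on some computed cases of the class; for further cases it may hold less often.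

B3LYP-D3(BJ)/def2-TZVP puts the reaction energies too high: on the same geometries ωB97M-V/def2-TZVP gives -50.7 kcal/mol for the methoxy member and -40.0 kcal/mol for the 4-nitrophenyl member.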